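`CO[C:8]#[CH:4].CCO[BH:5]OCC`

Which bonds have to be made and which broken among C4, C8, B5 and H5 in `CO[C:8]#[CH:4].CCO[BH:5]OCC>>CCO[B:5](OCC)/[CH:4]=[CH:8]/OC`?

As drawn, from left to right, this step is a hydroboration of an alkyne by a free monomeric borane, boron and hydrogen adding to one side over four centres.

Two bonds are new on the product side, C4-B5 and C8-H5, and one is gone, B5-H5. H5 passes from B5 to C8. C4-C8 is a triple bond in the alkyne and a double bond in the product.

What are the two molecules on the left? The alkyne has just two carbons in its chain: C4 carries a hydrogen, and C8 carries a methoxy group through its oxygen. In the borane, B5 is bonded to H5 and to the oxygens of two ethoxy groups.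

What is the molecule on the right? It is one alkene that holds every atom of both partners. C4 bears one hydrogen and the diethoxyboryl group, joined through B5. C8 bears the methoxy group and the former H5, which places the boron and the methoxy group on different carbons of the double bond.

How is that double bond drawn? B5 and the methoxy oxygen stand trans to each other across it, and B5 and H5 stand cis.

Electronic energies in the gas phase are used throughout; by reaction energy is meant the difference between the separate, relaxed molecules of the two sides; the geometries come from B3LYP-D3(BJ)/def2-SVP and stay the same at both levels.

From B3LYP/def2-SVP to B3LYP-D3(BJ)/def2-SVP this step's reaction energy goes from -60.3 kcal/mol to -65.5 kcal/mol, a shift of -5.2 kcal/mol.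

Among the 104 steps counted for this class, the shift has its median at -5.3 kcal/mol; -8.0 kcal/mol to -4.2 kcal/mol holds eight of ten; this step is among those counted and lies inside that span.

For a further step of this class, take 5.3 kcal/mol off its reaction energy at B3LYP/def2-SVP to estimate the one at B3LYP-D3(BJ)/def2-SVP; the margin is 2.7 kcal/mol, as far as that span reaches from the median; such a margin covers the move from one level to the other and says nothing of the error left at the second.

For this step the rule yields -60.3 kcal/mol less 5.3 kcal/mol, that is -65.6 kcal/mol; the value computed at B3LYP-D3(BJ)/def2-SVP is -65.5 kcal/mol; 0.1 kcal/mol apart, inside the margin.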